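Student: For `CC(C)(F)[CH:9]=[O+:3][BH3-:5]>>CC(C)(F)[CH2:9][O:3][BH2:5]`, how high is the barrier, and what does the transition state look like?

Tutor: On seeing these structures, the forecaster thought that the boron bound to O3 would strongly polarize the carbon-oxygen double bond and make C9 a good electrophile. Let us read the drawing slowly before we go on. The step drawn here, read from left to right, is a hydride shift from boron to carbon in the Lewis adduct of a borane and a carbonyl compound. On the left, O3 is double-bonded to C9 and singly bonded to B5, and B5 carries three hydrogens, one of them H5. O3 bears a formal positive charge and B5 a formal negative one. C9 carries one hydrogen of its own and a carbon that bears a fluorine and two methyl groups. On the right, the former H5 is bonded to C9 and B5 keeps two hydrogens. The H5-C9 bond forms, the B5-H5 bond breaks and C9-O3 drops to a single bond. Both formal charges are gone on the right.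

Now follow the forecast through its steps. The forecaster reasoned that the fluorine would make C9 more electron poor. That should help the hydride arrive and should lower the barrier somewhat against a plain alkyl aldehyde. The forecaster judged that the methyl groups should not obstruct a hydride travelling within the same molecule. The forecaster assumed that the reacting atoms were already close, so the entropic cost should be tiny and the electronic cost modest. It expected the electron flow to be internally balanced, so that no charge separation should need to build up. The forecaster reasoned that the step should run strongly downhill, from a weakly bound adduct to a neutral product with a new carbon-hydrogen bond. It concluded that the transition state should come early. It expected B5-H5 to be only mildly stretched at that point and H5-C9 to be still long. Keep those expectations in mind as we go to the calculation.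

First the convention: energies are given in free energy (low modes after Grimme, 1 atm) at B3LYP-D3(BJ)/def2-TZVP//B3LYP-D3(BJ)/def2-SVP in the gas phase, unless something else is named, and a barrier is counted from the minimum at the reactant end of the path. The step has a barrier in free energy (low modes after Grimme, 1 atm) above the minimum at the reactant end of the path at B3LYP-D3(BJ)/def2-TZVP//B3LYP-D3(BJ)/def2-SVP in the gas phase that comes to 13.4 kcal/mol. The blind forecast of 8.0 kcal/mol for the barrier in free energy (low modes after Grimme, 1 atm) above the minimum at the reactant end of the path at B3LYP-D3(BJ)/def2-TZVP//B3LYP-D3(BJ)/def2-SVP in the gas phase lies 5.4 kcal/mol under the calculated value. Past the saddle point the path runs on to the product, with a reaction energy of -36.9 kcal/mol in free energy (low modes after Grimme, 1 atm) between the minima at the two ends of the path at B3LYP-D3(BJ)/def2-TZVP//B3LYP-D3(BJ)/def2-SVP in the gas phase. The path has a single stage, and the saddle point carries a single imaginary frequency of 281i cm-1.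

Now the geometry, taking the boron side of the transfer to begin with. The path opens with a B5-H5 distance of 1.22 Å at the reactant end of the path. Next comes a B5-H5 distance of 1.24 Å at the transition state. The forecast of 1.33 Å for B5-H5 is 0.09 Å longer than the calculated value and counts as a hit. On the carbon side stands an H5-C9 distance of 2.09 Å. The forecast of 1.50 Å for H5-C9 is 0.59 Å shorter than the calculated value. The other end of the path has an H5-C9 distance of 1.10 Å at the product end of the path.

Lengths are one view of the bonds, and bond orders are another; here the bond orders are of Wiberg's kind, in the IAO basis and the charges are IAO charges, at B3LYP-D3(BJ)/def2-SVP. The saddle structure shows B5-H5 with a bond order of 0.87 at the transition state and H5-C9 with a bond order of 0.06. Beside them stand C9-O3 with a bond order of 1.55 and B5-O3 with a bond order of 0.54. The charges open with a charge of -0.25 e on B5 at the reactant end of the path and a charge of -0.05 e on H5. They continue with a charge of -0.19 e on B5 at the transition state and a charge of -0.02 e on H5.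

What does the motion across the saddle point look like? H5-C9 makes up 99% of the stretching of the two forming and breaking bonds in the imaginary mode, and B5-H5 makes up 1% of the stretching of the two forming and breaking bonds in the imaginary mode. The two bonds of the transfer come with a synchronicity of 0.76 at the transition state.

That leaves your second question, how far the bonds have come. B5-H5 has made 11% of its change in bond order at the transition state, and H5-C9 has made 7% of its change in bond order. On average the two forming and breaking bonds stand at 9% of their change in bond order. B5-H5 and H5-C9 are about equally far along at the transition state. The blind forecast that the transition state would be early holds: the saddle point is early.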